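`[Rh+2:4]<-1<-2<-3<-4(<-[n:2]5c(-c6[cH:6]ccs6)ncc(C(OCC)=O)c5N(N5C(=O)C(C)=CC5=O)C)(<-[c-]5(C)[c]1(C)[c]4(C)[c]2([c]53C)C)[O:3]C(=[O:5])C(C)(C)C`

You asked what Rh4 does in this step, and the answer begins with the groups next to the metal. `[Rh+2:4]<-1<-2<-3<-4(<-[n:2]5c(-c6[cH:6]ccs6)ncc(C(OCC)=O)c5N(N5C(=O)C(C)=CC5=O)C)(<-[c-]5(C)[c]1(C)[c]4(C)[c]2([c]53C)C)[O:3]C(=[O:5])C(C)(C)C>>[Rh+2:4]<-1<-2<-3<-4<-5([c:6]6c(-c7ncc(c(N(C)N8C(=O)C=C(C)C8=O)[n:2]71)C(=O)OCC)scc6)(<-[c]1([c]5([c]2([c-]4([c]13C)C)C)C)C)<-[O:3]=C(C(C)(C)C)[OH:5]`

The ligands of Rh4 at the start include pentamethylcyclopentadienyl and pivalate. N2 also sits on Rh4, as a member of a six-membered ring with a second ring nitrogen, and a thiophene hangs from the carbon beside N2. Arrows mark ligand atoms that lend electrons to the metal, and arrows from neighbouring carbons stand together for one side-on hold.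

As drawn, the step is a metalation of an aromatic carbon by rhodium, with the proton passed to a bound carboxylate. C6 belongs to the thiophene, next to the carbon that joins that ring to the six-membered ring, and O5 is the free oxygen of the carboxylate. In the drawing Rh4-C6 and H6-O5 form while C6-H6 breaks. The new metal bond completes a five-membered ring that runs through Rh4, N2 and C6. At the end the carboxylate has become a carboxylic acid that still sits on Rh4 through O3. An ethyl ester and a nitrogen with a methyl group sit side by side on the six-membered ring, and that nitrogen leads on to a five-membered imide ring; both stand apart from the bonds that change.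

OrbMol v2 (a neural network potential) provided geometries and energies. How far does C6 travel to reach the metal? Rh4-C6 is 2.89 Å in the reactant form, 2.22 Å in the transition structure and 2.02 Å in the product form. When does the hydrogen leave C6? C6-H6 moves from 1.08 Å in the reactant form to 1.32 Å in the transition structure. H6-O5 runs from 1.29 Å at the transition state to 0.98 Å in the product form. What line does the hydrogen take between its two partners? At the saddle point the angle C6-H6-O5 comes to 165°. Do the bonds already on the metal hold? Rh4-N2 comes to 2.22 Å at the saddle, against 2.21 Å in the reactant form and 2.21 Å in the product form. Rh4-O3 is 2.05 Å in the reactant form, 2.13 Å in the transition structure and 2.18 Å in the product form. How do the atoms around Rh4 open up for C6? The angle O3-Rh4-C6 is 93° in the transition state. At the transition state the angle N2-Rh4-C6 is 76°, in the product form 78°.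

OrbMol v2 was fitted to ωB97M-V/def2-TZVPD, and a small network trained at this level on like steps corrected its electronic energies. What charge does the calculation carry? The whole is a cation with one charge, computed without a counterion. The measure is gas-phase electronic energy, from the first minimum. The path crosses a saddle point 9.9 kcal/mol above the start. The barrier is that of one starting conformer. Where does the opening of the chelate belong? Opening the carboxylate chelate comes before this step and is not in the barrier. What about the moving hydrogen? Electronic energies contain no zero-point energy, while a hydrogen moves in this step. The end lies 7.6 kcal/mol below the start, and the product form faces an activation barrier of 17.5 kcal/mol for the way back.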